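`C[N:3]1[CH2:9][O:4][CH2:7]1`

A: Take the four atoms in which everything happens: N3, C9, O4 and C7. In `C[N:3]1[CH2:9][O:4][CH2:7]1` they are joined in that sequence and C7 is tied back to N3, with a methyl group on the nitrogen.
B: And the products are `[CH2:9]=[N:3]C` and `[CH2:7]=[O:4]`. Which bonds have to go?
A: Two opposite ones. C7-N3 breaks and C9-O4 breaks. The other two stay and change character: C9-N3 rises to a double bond, and C7-O4 rises to a double bond. At the saddle point the reacting atoms form a ring of four atoms.
B: Two fragments from one molecule, then, and nothing else moves. How were the structures obtained?
A: The saddle point and the minima on both sides were optimised at B3LYP-D3(BJ)/def2-SVP; each further level is a single point on those same structures.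
B: Then I have two questions. How high is the barrier at the level that found the structures? And how much does the number move when the level is changed?
A: A convention before any energy: what follows is electronic energy at B3LYP-D3(BJ)/def2-SVP in the gas phase wherever nothing else is named, with each barrier counted from the minimum at the reactant end of the path.
B: Good. The height, please.
A: For the climb to the saddle point the optimising level gives a barrier of 39.6 kcal/mol in electronic energy above the minimum at the reactant end of the path at B3LYP-D3(BJ)/def2-SVP in the gas phase.
B: And the energy between the two ends of the path?
A: There the same treatment yields a -2.7 kcal/mol reaction energy in electronic energy between the minima at the two ends of the path at B3LYP-D3(BJ)/def2-SVP in the gas phase.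
B: Now the next level by name.
A: Its answer for the climb is a barrier of 44.8 kcal/mol in electronic energy above the minimum at the reactant end of the path at M06-2X/def2-TZVP//B3LYP-D3(BJ)/def2-SVP in the gas phase.
B: What is the shift?
A: Going from B3LYP-D3(BJ)/def2-SVP to M06-2X/def2-TZVP//B3LYP-D3(BJ)/def2-SVP, in electronic energy in the gas phase, raises the barrier, counted from the minimum at the reactant end of the path, by 5.2 kcal/mol.
B: Does its reaction energy keep the sign?
A: For the two ends it has a 0.8 kcal/mol reaction energy in electronic energy between the minima at the two ends of the path at M06-2X/def2-TZVP//B3LYP-D3(BJ)/def2-SVP in the gas phase.
B: The third level?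
A: It puts the saddle point at a barrier of 42.3 kcal/mol in electronic energy above the minimum at the reactant end of the path at ωB97M-V/def2-TZVP//B3LYP-D3(BJ)/def2-SVP in the gas phase.
B: Against the starting value?
A: Going from B3LYP-D3(BJ)/def2-SVP to ωB97M-V/def2-TZVP//B3LYP-D3(BJ)/def2-SVP, in electronic energy in the gas phase, raises the barrier, counted from the minimum at the reactant end of the path, by 2.7 kcal/mol.
B: And the ends of the path?
A: Between them this level finds a -0.2 kcal/mol reaction energy in electronic energy between the minima at the two ends of the path at ωB97M-V/def2-TZVP//B3LYP-D3(BJ)/def2-SVP in the gas phase.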